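`C[N:3]([C:5](CC#N)=[O:6])[SiH:1](C)C>>C/[N:3]=[C:5](\CC#N)[O:6][SiH:1](C)C`

`C[N:3]([C:5](C(F)F)=[O:6])[SiH:1](C)C>>C/[N:3]=[C:5](\C(F)F)[O:6][SiH:1](C)C`

The two reactions drawn here belong to one class: read from left to right, each is a 1,3-shift of a silyl group from nitrogen to oxygen.

Same in both: everything around the reacting atoms. Each reactant is an amide whose nitrogen, N3, carries three things: a methyl group, the carbonyl carbon C5, and a dimethylsilyl group, meaning silicon Si1 with two methyl groups and one hydrogen. O6 is the carbonyl oxygen on C5, so Si1, N3, C5 and O6 make a chain of four atoms as drawn. In both reactions the Si1-O6 bond forms and the Si1-N3 bond breaks. N3-C5 rises to a double bond and C5-O6 drops to a single bond. Si1 keeps its methyl groups and its hydrogen, and N3 keeps its methyl group.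

The one change is the group on C5. The cyanomethyl member has a methylene carbon there carrying a cyano group; the difluoromethyl member has a carbon carrying two fluorines and a hydrogen. This group is bonded directly to C5, which keeps its three neighbours and stands next to N3 and O6, the two atoms whose bonds to Si1 change. Each product has N3 double-bonded to C5, and O6 bonded to both C5 and Si1, with the member's own group still on C5.

A barrier means, for both members, the height above the reactant at its lowest located minimum; both kinds of energy are computed on one set of geometries, optimised at B3LYP-D3(BJ)/def2-SVP, with the harmonic frequencies from there; every barrier below is computed at B3LYP-D3(BJ)/def2-SVP in the gas phase; at 1.0 kcal/mol or less a gap counts as too close to call; the free energies are for 298.15 K, each molecule taken as an ideal gas at 1 atm.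

In electronic energy the barrier is 19.1 kcal/mol for the cyanomethyl member and 18.4 kcal/mol for the difluoromethyl member, a gap of 0.7 kcal/mol: too close to call.

The cyanomethyl member comes to a barrier of 18.7 kcal/mol in free energy, the difluoromethyl member to one of 17.2 kcal/mol; the difluoromethyl member's is the lower by 1.5 kcal/mol.

The change from electronic energy to free energy moves the cyanomethyl member's barrier by -0.4 kcal/mol and the difluoromethyl member's by -1.2 kcal/mol; the difluoromethyl member's barrier less the cyanomethyl member's makes a gap of -0.7 kcal/mol before the change and of -1.5 kcal/mol after, a move of 0.8 kcal/mol.

Taking the counted pairs of the class together, 236 pairs of 163 reactions, 0.6 kcal/mol is the median size of a barrier's move and 0.5 kcal/mol that of a gap's; eight of ten gaps move by 1.2 kcal/mol or less; of the 158 pairs whose gap is called in electronic energy, the order in free energy is the same in 127, the reverse in 2 and too close to call in 29; the class's count takes in this pair too.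

When a further pair of the class is taken up, carry the gap over from electronic energy to free energy unchanged and allow 1.2 kcal/mol, which covers eight cases of ten; against a gap's 0.5 kcal/mol, a barrier's own median move is 0.6 kcal/mol: more, but not twice as much; what is counted is what the change of the kind of energy does to a pair's gap, not the error of the harmonic treatment.

This pair's gap moves by 0.8 kcal/mol, within the allowance of 1.2 kcal/mol; the order of the two is too close to call in electronic energy and called in free energy, with the difluoromethyl member the lower.

How often such an estimate holds was counted on some computed cases of the class; for further cases it may hold less often.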